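Take the drawing and read off which groups sit on or next to the reacting atoms: `O=C1CC[N+:1](=[CH2:3])[N-:9]1.COC(=O)C[C:8]#[CH:4]>>COC(=O)C[C:8]1=[CH:4][CH2:3][N:1]2CCC(=O)[N:9]21`. As drawn, from left to right, this step is a 1,3-dipolar cycloaddition of an azomethine imine to an alkyne.

What do you have on the left? One molecule is a five-membered ring made of N1, N9, a carbonyl carbon and two methylene carbons. N1 bears the positive charge and a double bond to C3, a methylene carbon outside the ring. N9 bears the negative charge and is bonded to N1 and to the carbonyl carbon. And the other molecule? It is a methyl ester whose methylene carbon is bonded to C8, the inner carbon of a terminal alkyne; C4 is the end carbon, with one hydrogen. Which bonds change? C3-C4 forms, and N9-C8 forms. C3-N1 drops to a single bond, and C4-C8 goes from a triple to a double bond. What do you have on the right? The product is neutral as drawn, and its new five-membered ring of N1, C3, C4, C8 and N9 shares both nitrogens with the old ring.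

The zero of every barrier is the separated molecules; every structure stays as optimised in the gas phase; a solvent model changes the energy alone; the level is B3LYP-D3(BJ)/def2-SVP throughout, and the kind of energy is electronic. For this step a barrier of 5.7 kcal/mol in a conductor-like polarizable continuum model of acetonitrile stands beside one of 5.3 kcal/mol in the SMD (solvation model based on density) continuum model of acetonitrile; the shift with the change of model is -0.4 kcal/mol. In the class as counted, 207 steps, the shifts centre on a median of -0.7 kcal/mol, with eight of ten inside -1.3 kcal/mol to -0.3 kcal/mol; this step, itself counted, lies within that span. When a further step of the class is taken up, its barrier in the conductor-like model of acetonitrile less 0.7 kcal/mol stands for the one in the SMD model of acetonitrile; the margin that goes with the estimate is 0.6 kcal/mol, the farthest that the span runs from its median; the margin speaks of the shift alone and leaves open whether either model is right; at 0.6 kcal/mol the margin is over half of the median's 0.7 kcal/mol: the rule says which way the barrier shifts rather than how far. Taking this step as the case, 5.7 kcal/mol less 0.7 kcal/mol is 5.0 kcal/mol; in the SMD model of acetonitrile the calculation finds 5.3 kcal/mol; the gap, 0.3 kcal/mol, lies inside the margin; had nothing been taken off, 0.4 kcal/mol would lie between the two.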